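Let us start with what the drawing tells us. One partner is `CC(=O)[N-:8][N+:1](C)=[CH2:7]`. Its methylene end C7 is doubly bonded to N1, which carries a methyl group and the positive formal charge. Next to N1 stands N8, with the negative formal charge and an acetyl group on it. The other partner is `C[Se][CH:6]=[CH2:4]`, an alkene whose C6 bears a methylselanyl group while C4 is a plain methylene end.

Now we connect them. C7-C6 forms and N8-C4 forms, so a ring closes through C7, N1, N8, C4 and C6. C7-N1 drops to a single bond. C6-C4 drops to a single bond as well. What we get is `C[Se][C@H:6]1[CH2:7][N:1](C)[N:8](C(C)=O)[CH2:4]1`, a saturated five-membered ring with the two nitrogens side by side and the selenium substituent on the carbon between the two ring methylenes. The saddle point that the calculation locates for this step has the endo shape, and its geometry, like those of the minima on both sides, was optimised at B3LYP-D3(BJ)/def2-SVP.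

Here are our questions. How high is the barrier at the geometry's own level? What do the other levels make of it as single points on those same geometries? By how much does each of them differ from the starting value?

Before any energy goes on the board, the convention: what follows is electronic energy at B3LYP-D3(BJ)/def2-SVP in the gas phase wherever nothing else is named, with each barrier counted from the separated molecules.

For the climb from the two free partners to the saddle point, the calculation finds a 6.0 kcal/mol barrier in electronic energy above the separated molecules at B3LYP-D3(BJ)/def2-SVP in the gas phase. Keeping the name of that functional, we next write down a 14.9 kcal/mol barrier in electronic energy above the separated molecules at B3LYP/6-31G(d)//B3LYP-D3(BJ)/def2-SVP in the gas phase. Then come the three triple-zeta single points. We obtain an 11.9 kcal/mol barrier in electronic energy above the separated molecules at M06-2X/def2-TZVP//B3LYP-D3(BJ)/def2-SVP in the gas phase. Beside it on the board stands an 8.5 kcal/mol barrier in electronic energy above the separated molecules at PBE0-D3(BJ)/def2-TZVP//B3LYP-D3(BJ)/def2-SVP in the gas phase. The remaining entry of this column is a 12.7 kcal/mol barrier in electronic energy above the separated molecules at ωB97X-D/def2-TZVP//B3LYP-D3(BJ)/def2-SVP in the gas phase.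

Now the shifts against the geometry's own level, in the same order. To begin, in electronic energy in the gas phase, the change from B3LYP-D3(BJ)/def2-SVP to B3LYP/6-31G(d)//B3LYP-D3(BJ)/def2-SVP raises the barrier, counted from the separated molecules, by 8.9 kcal/mol. Next, in electronic energy in the gas phase, the change from B3LYP-D3(BJ)/def2-SVP to M06-2X/def2-TZVP//B3LYP-D3(BJ)/def2-SVP raises the barrier, counted from the separated molecules, by 5.9 kcal/mol. Then, in electronic energy in the gas phase, the change from B3LYP-D3(BJ)/def2-SVP to PBE0-D3(BJ)/def2-TZVP//B3LYP-D3(BJ)/def2-SVP raises the barrier, counted from the separated molecules, by 2.4 kcal/mol. Finally, in electronic energy in the gas phase, the change from B3LYP-D3(BJ)/def2-SVP to ωB97X-D/def2-TZVP//B3LYP-D3(BJ)/def2-SVP raises the barrier, counted from the separated molecules, by 6.7 kcal/mol.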